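`COC(=O)C[N-:9]/[N+:2](C)=[N:8]/C.FC(F)(F)[C:6]#[CH:3]`

The ring of reacting atoms at the saddle point has five members: N9, N2 and N8 from one molecule, C3 and C6 from the other. The reaction as drawn is `COC(=O)C[N-:9]/[N+:2](C)=[N:8]/C.FC(F)(F)[C:6]#[CH:3]>>COC(=O)C[N:9]1[N:2](C)[N:8](C)[CH:3]=[C:6]1C(F)(F)F`. The step drawn here, read from left to right, is a 1,3-dipolar cycloaddition of an azimine to an alkyne. The azimine `C/[N:8]=[N+:2](\C)[N-:9]CC(=O)OC` is an open chain of three nitrogen atoms. Its central atom, N2, carries a methyl group and the formal positive charge. N2 is joined to N8 by a double bond, and N8 carries a second methyl group. N2 is also joined, by a single bond, to N9, which carries the formal negative charge. N9 bears a methylene group, and that methylene group bears the methyl ester group. The alkyne `[CH:3]#[C:6]C(F)(F)F` has its triple bond between C3 and C6. C3 stands at the end of the molecule and bears one hydrogen atom, while C6 bears the trifluoromethyl group. N8 and N9, the two end atoms of the azimine chain, are the atoms that meet the alkyne: N8 meets C3, and N9 meets C6. Two bonds form, N8-C3 and N9-C6. N8-N2 drops to a single bond, and C3-C6 drops to a double bond. The product `COC(=O)C[N:9]1[C:6](C(F)(F)F)=[CH:3][N:8](C)[N:2]1C` is a ring of three nitrogen atoms and two carbon atoms, and the formal charges of the azimine are gone from it. The double bond of this ring lies between C3 and C6. N8 and N2 each keep their methyl group, N9 keeps its methylene group with the ester, C3 keeps its hydrogen atom and C6 keeps the trifluoromethyl group. Counted from the separated molecules; in this class two molecules meet at the saddle point; all at B3LYP-D3(BJ)/def2-SVP in the gas phase, the geometries and harmonic frequencies too. Added here is the change in zero-point energy, the energy that a molecule's vibrations keep even at absolute zero. This reaction's barrier: 14.1 kcal/mol in electronic energy, 14.9 kcal/mol with zero-point energy; the correction is +0.8 kcal/mol. 338 reactions of the class are counted: their median correction is +1.0 kcal/mol, and four of five run from +0.7 kcal/mol to +1.3 kcal/mol. A margin of 0.3 kcal/mol around the electronic barrier plus 1.0 kcal/mol took in at least four in five of these reactions: keep it for a further reaction. For this reaction the sum is 15.1 kcal/mol, the computed barrier 14.9 kcal/mol: a gap of 0.2 kcal/mol, inside the margin. This step's electronic barrier is better taken from ωB97M-V/def2-TZVP, which on the same geometries gives 21.3 kcal/mol.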